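`CCC[C:9](=[CH2:5])[CH2:1][B-:8](F)(F)[N+:7](C)=[CH2:6]`

Take the bonds that have to be made and broken: C5-C6 has to form and C1-B8 has to break, in the reaction as drawn: `CCC[C:9](=[CH2:5])[CH2:1][B-:8](F)(F)[N+:7](C)=[CH2:6]>>CCC[C:9]([CH2:5][CH2:6][N:7](C)[B:8](F)F)=[CH2:1]`. As drawn, from left to right, this step is a transfer of the allyl group from boron to the imine carbon within the adduct of an allylborane with an imine, over a ring of six, giving an aminoborane.

Now read the reactant with me. You have a boron atom, B8, carrying two fluorines, and it is bonded to C1 and to N7. N7 bears a methyl group and a double bond to C6, a methylene end, with a formal plus on N7 and a formal minus on B8. C1 is a methylene joined to C9, and C9 carries the propyl chain and a double bond to the other methylene end, C5. Now trace the atoms round: C1, B8, N7, C6, C5, C9 and back to C1. C5 and C6 are the two atoms that the new bond joins.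

Compare the two sides of the drawing. C9-C1 rises to a double bond, C5-C9 drops to a single bond and N7-C6 drops to a single bond. B8 is left bonded to its two fluorines and to N7, and the formal charges are gone. The propyl chain on C9 and the methyl group on N7 appear unchanged on both sides.

Now walk the path with me. Here the level is B3LYP-D3(BJ)/def2-SVP in the gas phase, energies are told in electronic energy and a barrier is measured from the minimum at the reactant end of the path, save where something else is named. Also, by bond order is meant the Wiberg bond order in the IAO basis, by charge the IAO charge.

Keep your eye on C5-C6 and C1-B8. At 24% of the stretch of the path in which the bonds change, the electronic energy at B3LYP-D3(BJ)/def2-SVP in the gas phase is 3.0 kcal/mol above the minimum at the reactant end of the path, with C5-C6 at 2.31 Å (bond order 0.26), C1-B8 at 1.71 Å (0.73).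

Where does the transition state lie? The transition state lies at 36% of the stretch of the path in which the bonds change.

How high does it stand? The calculation gives a barrier that comes to 3.7 kcal/mol in electronic energy above the minimum at the reactant end of the path at B3LYP-D3(BJ)/def2-SVP in the gas phase. Its second computed figure is a barrier that comes to 6.5 kcal/mol in electronic energy above the minimum at the reactant end of the path at ωB97M-V/def2-TZVP//B3LYP-D3(BJ)/def2-SVP in the gas phase.

How far have the two bonds changed there? At the transition state the two forming and breaking bonds stand, on average, at 32% of their change in bond order; under 40% counts as early and over 60% as late, so it is early; the per cent of the stretch measures something else, the place on the way.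

Which of the two, C5-C6 or C1-B8, has come further at that point? C5-C6 is further along than C1-B8 at the transition state.

And do the two bonds change together or one after the other? Along the path C5-C6 changes before C1-B8. In numbers, C5-C6 has made half of its change by 42% of the stretch of the path in which the bonds change, and C1-B8 has made half of its change by 57% of that stretch. The path runs in one stage.

Go on along the path, and look once more at C5 and C6, and at C1 and B8. At 73% of the stretch of the path in which the bonds change, the electronic energy at B3LYP-D3(BJ)/def2-SVP in the gas phase is 10.7 kcal/mol below the minimum at the reactant end of the path, with C5-C6 at 1.60 Å (bond order 0.91), C1-B8 at 2.12 Å (0.24). The path goes on beyond the point at 73% of that stretch: the energy there is still 12.7 kcal/mol above the minimum at the product end of the path. The step as a whole has a reaction energy that comes to -23.4 kcal/mol in electronic energy between the minima at the two ends of the path at B3LYP-D3(BJ)/def2-SVP in the gas phase.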